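As drawn in `N1C(=O)/C(SC1=S)=C/c1ccc([c:7]c1OC[CH:5]=[CH2:8])/N=N/c1ccc(OC)cc1>>[CH:5]1[CH2:8][c:7]2c(/N=N/c3ccc(cc3)OC)ccc(/C=C3/C(NC(=S)S3)=O)c2OC1`, the ring carbon C7 carries the unpaired electron. One neighbour of C7 bears the azo group, and the other bears the allyloxy oxygen. From that oxygen the allyl group runs through a methylene carbon to C5, which is doubly bonded to the terminal carbon C8. Further round the benzene ring, a carbon-carbon double bond links it to a five-membered ring holding sulfur and nitrogen. Comparing the two sides, C8-C7 forms and C8-C5 becomes single. No drawn bond breaks, and in the product the unpaired electron stands on C5. The change drawn is a closure of a six-membered ring by an aryl radical on an allyl group.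

How far apart are C8 and C7 at the saddle, and how long is C8-C5 there? The allyl double bond appears as C8-C5 measuring 1.32 Å at the start of the path. The computation shows a C8-C7 separation of 2.32 Å at the saddle, with C8-C5 measuring 1.35 Å at the transition state.

How high is the barrier to reach this structure? For the energies, the scale is gas-phase electronic energy, from the minimum on the reactant side. OrbMol v2 (a neural network potential) produced both geometries and energies. The computed closure has a 4.8 kcal/mol barrier. The path began from one starting conformer.

Where does the step end? The new ring has C8-C7 of length 1.51 Å at the product end of the path, with C8-C5 of length 1.48 Å at the product end of the path. The computed balance for the step is a -39.4 kcal/mol reaction energy from the first minimum to the last. The potential stands in for ωB97M-V with def2-TZVPD.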